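`N#Cc1ccc([C:9]2=[CH:1][C@@H:5]3[CH:4]=[CH:11][C@H:2]2[CH2:3][CH2:8]3)cc1`

Which groups sit on or next to the reacting atoms? C5 and C2 each carry one hydrogen, and C3 and C8 are methylene carbons. C9, bonded to C2, bears a para-cyanophenyl group, and C1, bonded to C5, carries one hydrogen. The step as drawn is `N#Cc1ccc([C:9]2=[CH:1][C@@H:5]3[CH:4]=[CH:11][C@H:2]2[CH2:3][CH2:8]3)cc1>>N#Cc1ccc(-[c:9]2[cH:1][cH:5][cH:4][cH:11][cH:2]2)cc1.[CH2:3]=[CH2:8]`. The step drawn here, read from left to right, is a retro-Diels-Alder loss of an alkene from a bicyclooctadiene to an arene.

What is each molecule? The left side holds one molecule, `N#Cc1ccc([C:9]2=[CH:1][C@@H:5]3[CH:4]=[CH:11][C@H:2]2[CH2:3][CH2:8]3)cc1`. Its bridgeheads are C5 and C2, and three two-carbon bridges link them. One bridge is C1 and C9, joined by a double bond; one is C4 and C11, also joined by a double bond; and one is C3 and C8, joined by a single bond.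

The right side holds two molecules. One is `N#Cc1ccc(-[c:9]2[cH:1][cH:5][cH:4][cH:11][cH:2]2)cc1`, a biaryl of two benzene rings joined by one bond. The ring that carries no cyano group is built of C9, C1, C5, C4, C11 and C2, and C9 is its point of attachment to the cyanophenyl ring. The other molecule is ethene, `[CH2:3]=[CH2:8]`, made of C3 and C8.

Which bonds are gone, and which are new? C5-C8 breaks and C2-C3 breaks. The product side has no bond between two atoms that stand unbonded in the reactant. C3-C8 rises to a double bond. C1-C9 and C11-C4, drawn double on the left, become ring bonds of the arene, and so do C5-C1, C5-C4, C9-C2 and C2-C11, drawn single on the left.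

How do the two breaking bonds differ as drawn? C2 is directly bonded to the aryl-bearing C9, whereas C1 stands between C5 and C9.

Each reaction energy is taken between the separate, relaxed molecules of the two sides; electronic energies in the gas phase are used throughout; the two levels differ in how the energy is computed, not in the structures: the geometries are those of B3LYP-D3(BJ)/def2-SVP.

At B3LYP-D3(BJ)/def2-SVP this step's reaction energy is -1.5 kcal/mol; at B3LYP-D3(BJ)/def2-TZVP it is -7.6 kcal/mol: the reaction energy shifts by -6.1 kcal/mol.

For this class (149 counted steps), shifts run from -6.6 kcal/mol to -5.8 kcal/mol in eight cases of ten, with a median of -6.1 kcal/mol; this step is among those counted and lies inside that span.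

As to a further step of the class, take 6.1 kcal/mol off its reaction energy at B3LYP-D3(BJ)/def2-SVP to estimate the one at B3LYP-D3(BJ)/def2-TZVP, allowing 0.5 kcal/mol (how far that span reaches from its median); the margin is on the shift between the two levels alone, not on how accurate either level is.

On this step -1.5 kcal/mol less 6.1 kcal/mol gives -7.6 kcal/mol, which is the value computed at B3LYP-D3(BJ)/def2-TZVP to the tenth. This step's reaction energy is better taken from ωB97M-V/def2-TZVP, which on the same geometries gives +1.8 kcal/mol.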